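The forecaster could see the two reactants and the product as drawn, the bonds that change, the level of theory and the medium; it could see no number of the calculation. The step drawn here, read from left to right, is an allylboration of an aldehyde. Partner A is `CO[B:1]([CH2:3]/[CH:4]=[CH:2]/Cl)OC`, which bears B1, C2, C3 and C4, and partner B is `[O:7]=[CH:6]CF`, which bears C6 and O7. In the product, O7 is bonded to B1 and C6 to C2, which carries the chlorine; the C6-O7 double bond has become a single bond, and the carbon-carbon double bond lies between C3 and C4. Two bonds form, C2-C6 and B1-O7, and one breaks, C3-B1. The reacting atoms B1, C3, C4, C2, C6 and O7 form a ring of six atoms at the transition state, and the shape of this ring is a boat.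

The forecaster reasoned that a boat ring should make this path costlier. The forecaster argued that the fluoromethyl group should make C6 more electrophilic and the barrier smaller. It reasoned that the chlorine on C2 should make that allyl end less nucleophilic, and that this should partly offset the effect at C6. The forecaster concluded that these influences would settle at one definite barrier above the separated molecules. The forecaster thought that coordination of O7 to the empty orbital on boron should be the organizing interaction. B1-O7 was expected to be short and close to its final value, and C2-C6 was expected to stay long. The forecaster judged that C3-B1 would be stretched but unbroken, and that the transition state would be central.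

The optimised structure is a saddle point with a single imaginary frequency of 351i cm-1. In that mode, C2-C6 makes up 58% of the stretching of the three forming and breaking bonds in the imaginary mode, C3-B1 makes up 35% of the stretching of the three forming and breaking bonds in the imaginary mode, and B1-O7 makes up 7% of the stretching of the three forming and breaking bonds in the imaginary mode. The new carbon-carbon link stands at a C2-C6 distance of 2.34 Å at the transition state. The forecast of 2.25 Å for C2-C6 is 0.09 Å shorter than the calculated value and counts as a hit. The boron-oxygen link has a B1-O7 distance of 1.51 Å. The forecast of 1.65 Å for B1-O7 is 0.14 Å longer than the calculated value and counts as a hit. The bond to boron that must break shows a C3-B1 distance of 1.59 Å at the reactant end of the path and a C3-B1 distance of 1.83 Å at the transition state.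

The charges are IAO charges and the bond orders are of Wiberg's kind, in the IAO basis, at B3LYP-D3(BJ)/def2-SVP. The two forming bonds stand at a bond order of 0.28 for C2-C6 at the transition state and a bond order of 0.74 for B1-O7, and the breaking bond retains a bond order of 0.59 for C3-B1. Within the allyl chain the calculation has a bond order of 1.27 for C4-C3 and a bond order of 1.53 for C2-C4, and the carbonyl group has a bond order of 1.39 for O7-C6. C2-C6 has covered 29% of the way to its product bond order, and B1-O7 has covered 68% of the way to its product bond order. C3-B1 has covered 39% of the way to its product bond order. The three forming and breaking bonds have made 45% of their change in bond order on average, with a synchronicity of 0.75 at the transition state. As to the character of the saddle point, the blind forecast that the transition state would be central holds: the transition state is central.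

Which pair of frontier orbitals lies closer? The gap from the HOMO of partner A to the LUMO of partner B at B3LYP-D3(BJ)/def2-SVP, 5.1 eV, is smaller than the gap from the HOMO of partner B to the LUMO of partner A at B3LYP-D3(BJ)/def2-SVP, 7.8 eV. How much charge moves between the partners? Partner A has taken up 0.07 e of charge at the transition state, and partner B has given up 0.07 e of charge at the transition state.

The energy of the step comes next. Energies are given in electronic energy at ωB97M-V/def2-TZVP//B3LYP-D3(BJ)/def2-SVP in the gas phase, unless something else is named, and a barrier is counted from the separated molecules. Between the two sides of the step lies a -46.1 kcal/mol reaction energy in electronic energy between the separate, relaxed molecules of the two sides at ωB97M-V/def2-TZVP//B3LYP-D3(BJ)/def2-SVP in the gas phase. What does it cost to bring the partners into the shape of the saddle point, and what does their contact return? The 52.6 kcal/mol of electronic energy to distort partner A, the 9.8 kcal/mol of electronic energy to distort partner B and the electronic interaction energy of -57.1 kcal/mol between them add up to the barrier of 5.3 kcal/mol in electronic energy above the separated molecules at B3LYP-D3(BJ)/def2-SVP in the gas phase. The final figure for the climb is a 13.0 kcal/mol barrier in electronic energy above the separated molecules at ωB97M-V/def2-TZVP//B3LYP-D3(BJ)/def2-SVP in the gas phase. The blind forecast of 18.0 kcal/mol for the barrier in electronic energy above the separated molecules at ωB97M-V/def2-TZVP//B3LYP-D3(BJ)/def2-SVP in the gas phase lies 5.0 kcal/mol over the calculated value.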